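`[H]/[C-:4]=[O+:7]/[H].C=C[O:1][C:6](=C)C`

Three atoms make up the ring in which the bonds change at the saddle point: C4, C6 and O1. C4 is the carbon of the small partner `[H]/[C-:4]=[O+:7]/[H]`, drawn with a negative formal charge next to a positively charged O7 that carries a hydrogen. O1 and C6 are neighbours in the divinyl-type ether `C=C[O:1][C:6](=C)C`, where O1 links a vinyl group to C6, and C6 also bears a methyl group and a methylene end. In the product `C=C[O:1][CH:4]([OH:7])[C:6](=C)C` the carbon C4 stands between these two atoms. Reading the drawings, C4-C6 forms, C4-O1 forms, and C6-O1 breaks. The net result is one carbon slipped into an ether linkage, with O7 ending as a hydroxyl group on C4.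

The structures of the saddle point and of the minima on both sides were found at B3LYP-D3(BJ)/def2-SVP in the gas phase, and the other levels were evaluated on those structures. How high is the climb, and how much does the number move when the level changes? A word on bookkeeping comes in here: barriers are counted from the separated molecules; unless something else is named they are given in electronic energy, in the gas phase, at B3LYP-D3(BJ)/def2-SVP.

For the barriers themselves, the calculation gives this result: keeping the structures of the saddle point and of the minima on both sides as B3LYP-D3(BJ)/def2-SVP gave them, the barrier in electronic energy above the separated molecules in the gas phase is 21.4 kcal/mol at B3LYP-D3(BJ)/def2-SVP, 25.9 kcal/mol at B3LYP/def2-SVP and 26.2 kcal/mol at ωB97M-V/def2-TZVP.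

What does the dispersion correction do within the geometry's own level? According to the calculation, at B3LYP-D3(BJ)/def2-SVP, in electronic energy, the D3(BJ) dispersion term lowers the barrier, counted from the separated molecules, by 4.5 kcal/mol.

That leaves the step to the remaining level with its own basis set. Here the calculation finds that, in electronic energy in the gas phase, the change from B3LYP-D3(BJ)/def2-SVP to ωB97M-V/def2-TZVP//B3LYP-D3(BJ)/def2-SVP raises the barrier, counted from the separated molecules, by 4.8 kcal/mol.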